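A: Start with the drawn molecule, `c1ccc(C2=N[C@H](c3cccnc3)C2)cc1`, a four-membered ring that holds one nitrogen and three carbons. Now the labelled form, `c1ccc([C:9]2=[N:5][C@H:3](c3cccnc3)[CH2:8]2)cc1`. C9 carries the phenyl group and has a double bond to N5. C3 carries one hydrogen and the pyridyl group, and it is bonded to N5 and to the methylene carbon C8. C8 is joined to C9 on its other side.

B: So each of the two aryl groups stands on a ring atom. Does anything leave or join?

A: Nothing leaves and nothing joins: reactant and product are isomers. The ring simply opens. C8-C3 breaks. C8-C9 rises to a double bond. N5-C3 rises to a double bond. C9-N5 drops to a single bond. The whole step reads `c1ccc([C:9]2=[N:5][C@H:3](c3cccnc3)[CH2:8]2)cc1>>c1ccc([C:9](/[N:5]=[CH:3]\c2cccnc2)=[CH2:8])cc1`.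

B: Then what is the rival path?

A: The same bonds change there, in `c1ccc([C:9]2=[N:5][C@@H:3](c3cccnc3)[CH2:8]2)cc1>>c1ccc([C:9](/[N:5]=[CH:3]/c2cccnc2)=[CH2:8])cc1`. Its reactant is drawn as `c1ccc([C:9]2=[N:5][C@@H:3](c3cccnc3)[CH2:8]2)cc1`, with the opposite configuration label at C3. The two drawn reactants are mirror images, and either enantiomer can take either path. The paths go by the name of the imine at their end: `[CH2:8]=[C:9](/[N:5]=[CH:3]\c1cccnc1)c1ccccc1` is the Z-imine, and `[CH2:8]=[C:9](/[N:5]=[CH:3]/c1cccnc1)c1ccccc1` is the E-imine. The phenyl group stays on C9 in both, and the pyridyl group stays on C3.

B: That leaves several open questions. How stretched is C8-C3 at each transition state? How far has its bond order moved? How high is each barrier, and what goes with it?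

A: Geometry comes first. The optimised structures show C8-C3 at 2.17 Å at the Z-imine transition state and C8-C3 at 2.11 Å at the E-imine transition state.

B: And the bond order of that same breaking bond?

A: Bond orders are Wiberg bond orders in the IAO basis, at B3LYP-D3(BJ)/def2-SVP. Set side by side, the share of its change in bond order that C8-C3 has made at the Z-imine transition state, 48%, and that at the E-imine transition state, 45%, are about the same.

B: Where do the two saddle points lie along their paths?

A: The transition state is central in both paths.

B: Now the energies. How high are the two barriers?

A: The level is ωB97M-V/def2-TZVP//B3LYP-D3(BJ)/def2-SVP in the gas phase and the energies are given in electronic energy, unless something else is named; a barrier is counted from the reactant at its lowest located minimum. In the calculation, from the Z-imine path to the E-imine path the barrier in electronic energy above the reactant at its lowest located minimum at ωB97M-V/def2-TZVP//B3LYP-D3(BJ)/def2-SVP in the gas phase goes down by 8.6 kcal/mol, from 39.9 kcal/mol to 31.3 kcal/mol.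

B: What is the verdict on that gap?

A: The E-imine path is favoured over the Z-imine path, of the paths computed.

B: Is there a second set of barriers from the geometry optimisations themselves?

A: There is, and the barrier in electronic energy above the reactant at its lowest located minimum at B3LYP-D3(BJ)/def2-SVP in the gas phase on the Z-imine path, 35.1 kcal/mol, is higher than that on the E-imine path, 27.3 kcal/mol.

B: What about the two ends of the ring opening, the imines themselves?

A: Each path ends at its own imine, and the reaction energy in electronic energy between the separate, relaxed molecules of the two sides at ωB97M-V/def2-TZVP//B3LYP-D3(BJ)/def2-SVP in the gas phase on the Z-imine path, 2.2 kcal/mol, is higher than that on the E-imine path, -2.4 kcal/mol.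

B: Does the C8-C3 distance at the transition state go along with the barrier here?

A: In this pair the lower barrier in electronic energy above the reactant at its lowest located minimum at ωB97M-V/def2-TZVP//B3LYP-D3(BJ)/def2-SVP in the gas phase goes with the shorter C8-C3 distance at the transition state.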